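`CO[C@@H:7]1[CH:5]=[CH:2][CH2:9][S:4]1(=O)=O`

The bonds that have to be broken are C7-S4 and C9-S4, both to the sulfur atom S4, and the reaction as drawn joins no two atoms that were unbonded in the reactant: `CO[C@@H:7]1[CH:5]=[CH:2][CH2:9][S:4]1(=O)=O>>CO/[CH:7]=[CH:5]\[CH:2]=[CH2:9].O=[S:4]=O`. The step drawn here, read from left to right, is a cheletropic loss of sulfur dioxide from a 3-sulfolene to a diene.

The reactant, `CO[C@@H:7]1[CH:5]=[CH:2][CH2:9][S:4]1(=O)=O`, is a cyclic sulfone whose five-membered ring consists of C7, C5, C2, C9 and S4. S4 bears two oxo oxygens and is bonded to the two ring carbons C7 and C9. C7 bears one hydrogen and a methoxy group, attached through its oxygen, and it is a stereocentre with its configuration drawn. C9 is a methylene carbon with two hydrogens and carries no substituent. The two carbons attached to sulfur therefore differ: one bears the methoxy group, the other bears hydrogens alone. C5 and C2 each bear one hydrogen and are joined by the ring's double bond, with C5 bonded to C7 and C2 bonded to C9.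

The drawn products are two separate molecules. S4 departs with both of its oxygens as sulfur dioxide, `O=S=O`, and is bonded to carbon no longer. The four carbons remain as the open chain `[CH2:9]=[CH:2]/[CH:5]=[CH:7]\OC`. C7-C5 rises to a double bond, C2-C9 rises to a double bond, and C5-C2 drops to a single bond. C7 is now a doubly bonded carbon bearing the methoxy group and one hydrogen, and C9 is a terminal methylene end. The methoxy group and C2 stand cis across C7-C5 as drawn.

Geometries from B3LYP-D3(BJ)/def2-SVP; on them electronic energies in the gas phase, barriers from the reactant at its lowest located minimum. This step's barrier is 14.2 kcal/mol at B3LYP-D3(BJ)/def2-SVP and 28.2 kcal/mol at ωB97M-V/def2-TZVP: it moves by +14.0 kcal/mol. Eight of ten of the 477 steps of its class computed alike show a move between +13.2 kcal/mol and +15.4 kcal/mol, with a median of +14.2 kcal/mol: this step lies inside that span. Add the class's median to a barrier at B3LYP-D3(BJ)/def2-SVP: in eight of ten or more of these steps the sum lay within 1.2 kcal/mol of the barrier at ωB97M-V/def2-TZVP; on a next step of the class allow for as much. On this step itself 14.2 kcal/mol with the median added gives 28.4 kcal/mol, 0.2 kcal/mol from the 28.2 kcal/mol at ωB97M-V/def2-TZVP: within that allowance.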